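The structures as drawn, `[CH2:8]=[N+:5]=[N-:4].CC(C)N1C(=O)[CH:1]=[CH:2]C1=O>>CC(C)N1C(=O)[C@@H:1]2[CH2:8][N:5]=[N:4][C@@H:2]2C1=O`, place a carbonyl group next to each alkene carbon of the maleimide: C1 and C2 each carry one hydrogen and are each bonded to a ring carbonyl carbon. As drawn, from left to right, this step is a 1,3-dipolar cycloaddition of a diazo compound to an alkene.

The alkene belongs to a five-membered imide ring made up of C1, C2, two carbonyl carbons and the ring nitrogen. That nitrogen carries an isopropyl group, two bonds removed from C1 and from C2. The labels alone tell C1 from C2 in the drawn alkene, which has the same groups on each of them. The other molecule is diazomethane, a chain of three atoms. C8 carries two hydrogens and is doubly bonded to N5, which bears a formal positive charge; N5 is doubly bonded to the terminal N4, which bears a formal negative charge. Hydrogen is the only substituent on C8, and N4 has none.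

Two bonds form between the molecules: C8-C1 joins the carbon end of the diazo chain to one alkene carbon, and N4-C2 joins its terminal nitrogen to the other. C1-C2 drops to a single bond, and C8-N5 drops to a single bond. N5-N4 is drawn as a double bond on each side of the arrow. The product carries a new five-membered ring, fused to the imide ring along C1-C2, and its drawing has no formal charges; C8 is now a methylene group between C1 and N5.

The geometries come from B3LYP-D3(BJ)/def2-SVP; the barriers, electronic energies in the gas phase, count from the separated molecules. The barrier of this step: 4.5 kcal/mol at B3LYP-D3(BJ)/def2-SVP; 6.8 kcal/mol at B3LYP-D3(BJ)/def2-TZVP; the move, +2.3 kcal/mol. Among the 633 steps of its class computed alike the median move is +2.9 kcal/mol; between +2.1 kcal/mol and +4.3 kcal/mol lie eight of ten: this step lies inside that span. What to allow for on a next step of this class computed alike: 1.4 kcal/mol around the barrier at B3LYP-D3(BJ)/def2-SVP with the class's median added, as in eight of ten or more of these steps. For this step too the sum came within the allowance: 7.4 kcal/mol, 0.6 kcal/mol from its barrier at B3LYP-D3(BJ)/def2-TZVP.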